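`C[C:6]1(C)[S:2][CH:4]=[CH:1][CH:9]=[C:5]1C(=O)C(F)(F)F`

Two methyl groups sit on C6, the saturated ring carbon joined to S2, and a trifluoroacetyl group sits on C5, the ring carbon next to C6. Drawn out with its labels, the step is `C[C:6]1(C)[S:2][CH:4]=[CH:1][CH:9]=[C:5]1C(=O)C(F)(F)F>>C[C:6](C)=[C:5](C(=O)C(F)(F)F)/[CH:9]=[CH:1]\[CH:4]=[S:2]`. As drawn, from left to right, this step is a six-electron ring opening of a 2H-thiopyran, in which the bond from sulfur to the saturated ring carbon breaks, to an open-chain thiocarbonyl compound with a cis middle double bond.

The left side is one molecule, the ketone `C[C:6]1(C)[S:2][CH:4]=[CH:1][CH:9]=[C:5]1C(=O)C(F)(F)F`, with a ring of six atoms: one sulfur and five carbons, with double bonds drawn between C4 and C1 and between C9 and C5. The right side is also one molecule, the ketone `C[C:6](C)=[C:5](/[CH:9]=[CH:1]\[CH:4]=[S:2])C(=O)C(F)(F)F`, which has no ring: its atoms stand in an open chain in the line C6, C5, C9, C1, C4, S2. Only one bond is gone outright on the product side, S2-C6, and no bond forms between two atoms that were unbonded on the left. The other changes are changes of bond type between atoms that stay joined. S2-C4 rises to a double bond, which places the sulfur at the chain end, on a carbon with one hydrogen. C6-C5 rises to a double bond, and C9-C1 rises to a double bond. C5-C9 drops to a single bond, and C1-C4 drops to a single bond. The carbonyl carbon of the trifluoroacetyl group is bonded straight to C5, so in the product that carbonyl is joined directly to the C6-C5 double bond, with the two methyl groups at its far end.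

A single level serves throughout, B3LYP-D3(BJ)/def2-SVP in the gas phase, for geometries and harmonic frequencies too; a reaction energy here is the product side's energy less the reactant side's, taken between the reactant and the product, each at its lowest located minimum; in this class one molecule becomes another; free energies are for ideal gases at 298.15 K, each species at 1 atm. The electronic reaction energy of this step, 20.0 kcal/mol, becomes 16.9 kcal/mol in free energy: the correction amounts to -3.1 kcal/mol. Zero-point energy and thermal enthalpy give -0.6 kcal/mol of the correction, the entropy term -2.5 kcal/mol. Taking every class together, over 14,077 computed steps in which one molecule becomes another, none larger than 26 non-hydrogen atoms, the corrections centre on a median of 0.0 kcal/mol, with four in five between -1.7 kcal/mol and +2.8 kcal/mol; where no class is known, nothing is added to the electronic reaction energy; keep a margin of 2.8 kcal/mol. For the 290 steps counted in this class alone the correction has a median of -2.8 kcal/mol and spans -3.5 kcal/mol to -2.0 kcal/mol in four cases of five; this step's own correction lies inside that range. With the class known, take 2.8 kcal/mol off a further step's electronic reaction energy to get the one in free energy, with a margin of 0.8 kcal/mol, that range's farthest reach from its median; the two margins come from how far the corrections scatter; the error of the level itself is in neither. On this step the coarser rule adds nothing: 20.0 kcal/mol against 16.9 kcal/mol computed, 3.1 kcal/mol apart, outside the coarser rule's margin of 2.8 kcal/mol. With the class known, 20.0 kcal/mol less 2.8 kcal/mol comes to 17.2 kcal/mol, which leaves 0.3 kcal/mol to the computed 16.9 kcal/mol, inside the class's margin of 0.8 kcal/mol; here the class's rule comes nearer.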